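A: Start with what is drawn. The reactant is `C=C/C=C\[C@H](C)C(=O)N(C)C`, with labels `CN(C)C(=O)[C@@H:3](C)/[CH:1]=[CH:2]\[CH:5]=[CH2:8]`. C3 is a saturated carbon that bears four things: H3, a methyl group, the carbonyl carbon of the dimethylamide group, and C1.

B: And from C1 onward?

A: A chain of two double bonds. C1 is doubly bonded to C2, C2 is singly bonded to C5, and C5 is doubly bonded to the methylene end C8. The C1-C2 double bond is drawn cis.

B: What does the product ask for?

A: The product is `[CH3:8]/[CH:5]=[CH:2]\[CH:1]=[C:3](/C)C(=O)N(C)C`. H3-C3 breaks and H3-C8 forms, so C8 ends as a methyl group. C3-C1 rises to a double bond and C2-C5 rises to a double bond. C1-C2 drops to a single bond and C5-C8 drops to a single bond. The amide carbonyl then stands next to the new double bond at C3.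

B: What would one say from the structures alone?

A: The forecaster reasoned that the cis chain lets C3, C1, C2, C5, C8 and H3 close one cyclic transition state, so the path should run in a single stage. The forecaster thought the bond from C3 to H3 weak, since C3 is tertiary and carries the amide. It expected a product lying below the reactant, since the new double bond at C3 would be conjugated with the carbonyl. Both effects should put the barrier under that of an unsubstituted pentadiene hydrogen shift. From the same asymmetry the forecaster inferred that H3-C3 would change before H3-C8. The forecaster judged that the transition state would be central, since the diene bonds should have to reorganise before the product conjugation counts.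

B: Then conventions, before any value.

A: On energies: unless something else is named, an energy here is an electronic energy at B3LYP-D3(BJ)/def2-SVP in the gas phase, and a barrier is counted from the minimum at the reactant end of the path. On the electronic descriptors, charges are IAO charges and bond orders are Wiberg bond orders in the IAO basis.

B: Take me to the top of the path. Where does H3 stand between its two carbons?

A: There, at 55% of the stretch of the path in which the bonds change the electronic energy at B3LYP-D3(BJ)/def2-SVP in the gas phase is 31.6 kcal/mol above the minimum at the reactant end of the path, with H3-C8 at 1.42 Å (bond order 0.47), H3-C3 at 1.43 Å (0.44).

B: Is that point the saddle?

A: The transition state lies at 55% of the stretch of the path in which the bonds change. The blind forecast that the transition state would be central holds: judged by how far the bond changes have come, the transition state is central.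

B: The sequence of the two bonds to H3?

A: At the transition state, H3-C3 and H3-C8 are about equally far along. Regarding their order, the blind forecast that H3-C3 would change before H3-C8 along the path does not hold: along the path H3-C3 and H3-C8 change together.

B: How many stages?

A: The forecast that the path would run in one stage holds: along the path the bonds change in one stage.

B: Now the height of the climb.

A: The path's own summit corresponds to a barrier in electronic energy above the minimum at the reactant end of the path at B3LYP-D3(BJ)/def2-SVP in the gas phase that comes to 31.6 kcal/mol. A single-point energy on the same geometries yields a barrier in electronic energy above the minimum at the reactant end of the path at ωB97M-V/def2-TZVP//B3LYP-D3(BJ)/def2-SVP in the gas phase that comes to 36.2 kcal/mol.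

B: And the number put forward from the structures?

A: For the height, the blind forecast of 32.0 kcal/mol for the barrier in electronic energy above the minimum at the reactant end of the path at B3LYP-D3(BJ)/def2-SVP in the gas phase lies 0.4 kcal/mol over the calculated value and counts as a hit.

B: Go on toward the product end. What is there to look at?

A: The distance from H3 to the carbon it has left, and the bond to C8 that makes the methyl group. Close to the end of the stretch, at 94% of the stretch of the path in which the bonds change the electronic energy at B3LYP-D3(BJ)/def2-SVP in the gas phase is 14.9 kcal/mol above the minimum at the reactant end of the path, with H3-C8 at 1.11 Å (bond order 0.89), H3-C3 at 2.00 Å (0.05).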